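The question is what number "the barrier" of this step stands for, once the kind of energy and the level of theory are named: `O=C1CC/[N+:3](=[CH:1]/c2ccc(F)cc2)[N-:8]1.[CH2:5]=[O:7]>>O=C1CC[N:3]2[C@H:1](c3ccc(F)cc3)[O:7][CH2:5][N:8]12`. On the left, C1 carries a hydrogen and a fluorophenyl group and is double-bonded to N3, which bears the positive formal charge. N8, bonded to N3, bears the negative formal charge and sits next to the ring's carbonyl group, and the ring holds two methylene groups between that carbonyl carbon and N3. The partner is formaldehyde, with C5 double-bonded to O7. Two bonds form, C1-O7 and N8-C5. C1-N3 drops to a single bond. O7-C5 drops to a single bond. The product holds two five-membered rings that share a nitrogen-nitrogen bond.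

The step drawn here, read from left to right, is a 1,3-dipolar cycloaddition of an azomethine imine to a carbonyl group.

How high does the saddle point stand above the separated molecules? How far does that number move from one kind of energy to the next, and how far from one level to the next? Where does the step end?

Unless the sentence names something else, read every energy as electronic energy at ωB97M-V/def2-TZVP on geometries from B3LYP-D3(BJ)/def2-SVP in the gas phase and every barrier as measured from the separated molecules. The calculation arrives at a barrier that comes to 3.7 kcal/mol above the separated molecules, in electronic energy at ωB97M-V/def2-TZVP//B3LYP-D3(BJ)/def2-SVP in the gas phase. Zero-point energy comes next, with a barrier that comes to 6.6 kcal/mol above the separated molecules, in electronic energy with zero-point energy at ωB97M-V/def2-TZVP//B3LYP-D3(BJ)/def2-SVP in the gas phase. Enthalpy comes after it, with a barrier that comes to 5.3 kcal/mol above the separated molecules, in enthalpy at ωB97M-V/def2-TZVP//B3LYP-D3(BJ)/def2-SVP in the gas phase. For free energy the calculation finds a barrier that comes to 18.9 kcal/mol above the separated molecules, in free energy (harmonic, 1 atm) at ωB97M-V/def2-TZVP//B3LYP-D3(BJ)/def2-SVP in the gas phase. Taken as a shift, the barrier, counted from the separated molecules, rises by 15.2 kcal/mol when free energy (harmonic, 1 atm) takes the place of electronic energy at B3LYP-D3(BJ)/def2-SVP in the gas phase. The treatment of the low modes leads to a barrier that comes to 18.7 kcal/mol above the separated molecules, in free energy (low modes after Grimme, 1 atm) at ωB97M-V/def2-TZVP//B3LYP-D3(BJ)/def2-SVP in the gas phase.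

A standard state is the reference at which a free energy is counted: for dissolved species that reference is a molar concentration, and for a gas it is a pressure. On the molar standard state, the harmonic treatment arrives at a barrier that comes to 17.0 kcal/mol above the separated molecules, in free energy (harmonic, 1 M) at ωB97M-V/def2-TZVP//B3LYP-D3(BJ)/def2-SVP in the gas phase. The same standard state with the low-mode treatment leads to a barrier that comes to 16.8 kcal/mol above the separated molecules, in free energy (low modes after Grimme, 1 M) at ωB97M-V/def2-TZVP//B3LYP-D3(BJ)/def2-SVP in the gas phase.

Now the level of theory, with the geometries held as they are. Keeping the structures of the saddle point and of the minima on both sides as B3LYP-D3(BJ)/def2-SVP gave them, the barrier in electronic energy above the separated molecules in the gas phase is 3.7 kcal/mol at B3LYP-D3(BJ)/def2-SVP, 10.3 kcal/mol at B3LYP/6-31G(d), 3.6 kcal/mol at B3LYP-D3(BJ)/6-31G(d) and 3.7 kcal/mol at ωB97M-V/def2-TZVP. Each level can also be held against the one that supplied the geometries. Set against B3LYP-D3(BJ)/def2-SVP, B3LYP/6-31G(d)//B3LYP-D3(BJ)/def2-SVP raises the barrier, counted from the separated molecules, by 6.6 kcal/mol; both barriers are in electronic energy in the gas phase. Next to it, set against B3LYP-D3(BJ)/def2-SVP, B3LYP-D3(BJ)/6-31G(d)//B3LYP-D3(BJ)/def2-SVP moves the barrier, counted from the separated molecules, by 0.1 kcal/mol: the two values count as about the same; both barriers are in electronic energy in the gas phase.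

The step ends in a -20.5 kcal/mol reaction energy between the minima at the two ends of the path, in electronic energy at ωB97M-V/def2-TZVP//B3LYP-D3(BJ)/def2-SVP in the gas phase. The level of the geometries gives a -12.3 kcal/mol reaction energy between the minima at the two ends of the path, in electronic energy at B3LYP-D3(BJ)/def2-SVP in the gas phase.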